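The methoxy member is drawn as `CC(C)(C)[C:8]#[N+:6][N-:9]C.CO[CH:2]=[CH2:5]>>CO[C@@H:2]1[N:9](C)[N:6]=[C:8](C(C)(C)C)[CH2:5]1`, and the methyl member as `CC(C)(C)[C:8]#[N+:6][N-:9]C.C[CH:2]=[CH2:5]>>CC(C)(C)[C:8]1=[N:6][N:9](C)[C@@H:2](C)[CH2:5]1`.

The two reactions drawn here belong to one class: read from left to right, each is a 1,3-dipolar cycloaddition of a nitrile imine to an alkene.

The single change between the two structures is the group on C2: the methoxy member carries a methoxy group there, the methyl member a methyl group. The nitrile imine is the same molecule in both reactions, with a chain of three atoms, C8, N6 and N9. C8 bears a tert-butyl group and is triple-bonded to N6, which has a formal positive charge; N9 bears a methyl group and a formal negative charge. The alkene is methyl vinyl ether in the methoxy member and propene in the methyl member, and its double bond joins C2 to the methylene end, C5. In both reactions two bonds form, C8-C5 and N9-C2, and no two bonded atoms come apart. C5-C2 drops to a single bond, and C8-N6, triple as drawn in the nitrile imine, is a double bond in the product. C2 is the atom at which N9-C2 forms, so the changed group stands directly on a reacting atom. Each product is a neutral five-membered ring of C2, N9, N6, C8 and C5, with its carbon-nitrogen double bond between C8 and N6.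

Which barrier is the lower is said only for gaps over 1.0 kcal/mol; one set of geometries, from B3LYP-D3(BJ)/def2-SVP, serves both levels; all barriers here are electronic energies in the gas phase; both members' barriers are counted from the separated molecules.

For the methoxy member the barrier at M06-2X/def2-TZVP is 8.6 kcal/mol, for the methyl member it is 6.8 kcal/mol; the methyl member's is the lower by 1.8 kcal/mol.

At ωB97M-V/def2-TZVP the barrier is 7.1 kcal/mol for the methoxy member and 5.4 kcal/mol for the methyl member, a gap of 1.7 kcal/mol with the methyl member as the lower.

The barriers move by -1.5 kcal/mol for the methoxy member and by -1.4 kcal/mol for the methyl member between M06-2X/def2-TZVP and ωB97M-V/def2-TZVP; with its sign, as the methyl member's barrier less the methoxy member's, the gap reads -1.8 kcal/mol and then -1.7 kcal/mol: a move of 0.1 kcal/mol.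

Over 119 counted pairs, made of 140 reactions of this class, the same change of level moves a barrier by 1.4 kcal/mol in the median and a pair's gap by 0.2 kcal/mol, sizes without sign; eight of ten gaps move by 0.4 kcal/mol or less; of the 88 pairs whose gap is called at M06-2X/def2-TZVP, the order at ωB97M-V/def2-TZVP is the same in 86, the reverse in none and too close to call in 2; this pair is among those counted.

With a further pair of the class in view, take the gap at M06-2X/def2-TZVP as the estimate of the gap at ωB97M-V/def2-TZVP, usually to within 0.4 kcal/mol; a barrier by itself moves by 1.4 kcal/mol in the median, at least twice as far as a gap (0.2 kcal/mol); how true either level is lies outside these numbers.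

This pair's own move of the gap, 0.1 kcal/mol, lies within the 0.4 kcal/mol that covers eight cases of ten; the methyl member has the lower barrier at M06-2X/def2-TZVP and at ωB97M-V/def2-TZVP alike: the order holds.

How often such an estimate holds was counted on some computed cases of the class; for further cases it may hold less often.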